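`Cl[C:4](=[CH2:9])[CH2:6][N:7]=[N+:5]=[N-:2]`

Bonds to deal with: N2-C9 has to form and N7-C6 has to break, across `Cl[C:4](=[CH2:9])[CH2:6][N:7]=[N+:5]=[N-:2]>>Cl[C:4]([CH2:9][N:2]=[N+:5]=[N-:7])=[CH2:6]`. As drawn, from left to right, this step is a [3,3]-sigmatropic shift of an allylic azide (Winstein rearrangement). The molecules on the two sides of this step are the same, though atoms have changed places: the step is degenerate. The reactant is a three-carbon chain with chlorine on its middle carbon, C4. C4 is double-bonded to the methylene end C9 and single-bonded to C6, a methylene that bears the azide group through N7. The azide runs N7, N5, N2, with N2 as its free terminal nitrogen. C4-C9 drops to a single bond and C6-C4 rises to a double bond. New in the product: C9 bears the azide group through N2, N7 is the free terminal nitrogen, and C6 is the methylene end of the double bond. In this class one molecule passes through the saddle point; its barriers here are measured from the reactant at its lowest located minimum, at B3LYP-D3(BJ)/def2-SVP, gas phase, on that level's own geometries and harmonic frequencies. Zero-point energy is what a molecule's vibrations keep at absolute zero; a barrier takes in its change from starting point to saddle point. This step's barrier is 27.4 kcal/mol in electronic energy and 26.2 kcal/mol with zero-point energy: a correction of -1.2 kcal/mol. Among 141 steps of this class the correction runs from -1.6 kcal/mol to -1.1 kcal/mol in four cases of five, with -1.3 kcal/mol as its median; the step told here lies inside that range. For a further step of the class: its electronic barrier less 1.3 kcal/mol, margin 0.3 kcal/mol: enough in at least four of five counted steps. For this step the median correction gives 26.1 kcal/mol, the computed barrier 26.2 kcal/mol: a gap of 0.1 kcal/mol, inside the margin.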